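What can be read off the drawing before any energy is asked for? The diene `[CH2:3]=[CH:8]/[CH:5]=[CH:4]\Cl` carries a chlorine atom on C4, at one end of its four-carbon chain, and nothing but hydrogen on C5, C8 and C3. The alkene `[CH2:1]=[C:9](F)C(=O)OC` carries both a fluorine atom and a methyl ester group on C9, while C1 is a plain methylene end. In the product `COC(=O)[C@@:9]1(F)[CH2:3][CH:8]=[CH:5][C@H:4](Cl)[CH2:1]1` the bond C3-C9 forms and the bond C4-C1 forms. C8-C5 rises to a double bond. C3-C8 drops to a single bond, C5-C4 drops to a single bond and C9-C1 drops to a single bond. At the transition state the reacting atoms form a ring of six atoms, endo, with the diene s-cis.

What would one say about the height of the climb from the structures alone? The forecaster reasoned that the ester and the fluorine on C9 leave the alkene poor in electrons, so that the barrier should lie below that of a plain alkene with a plain diene. It expected the chlorine on C4 to get in the way once the diene takes up its reactive shape, which should add to the cost. The forecaster argued that this orientation of the two partners is the less well matched in polarity, so that charge transfer should help less. The endo arrangement was expected to give some of this back. For the reaction energy, the forecaster reasoned that trading two pi bonds for two sigma bonds should release much energy, and that the new quaternary carbon, separated from the allylic chloride by a methylene group, should take a little of it away.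

Which number is meant by the barrier has to be fixed before any is quoted: energies are given in electronic energy at ωB97M-V/def2-TZVP//B3LYP-D3(BJ)/def2-SVP in the gas phase, unless something else is named, and a barrier is counted from the separated molecules. On the height of the saddle point, the blind forecast of 21.0 kcal/mol for the barrier in electronic energy above the separated molecules at ωB97M-V/def2-TZVP//B3LYP-D3(BJ)/def2-SVP in the gas phase came out 3.9 kcal/mol too low. The blind forecast of -36.0 kcal/mol for the reaction energy in electronic energy between the separate, relaxed molecules of the two sides at ωB97M-V/def2-TZVP//B3LYP-D3(BJ)/def2-SVP in the gas phase came out 12.9 kcal/mol too high.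

How does the figure depend on the level, with the geometries kept? Set side by side, the barrier in electronic energy above the separated molecules in the gas phase, always with the saddle point and the minima on both sides as optimised at B3LYP-D3(BJ)/def2-SVP, comes to 17.1 kcal/mol at B3LYP-D3(BJ)/def2-SVP, 21.9 kcal/mol at B3LYP-D3(BJ)/def2-TZVP, 15.8 kcal/mol at PBE0-D3(BJ)/def2-SVP, 22.4 kcal/mol at ωB97X-D/def2-SVP and 24.9 kcal/mol at ωB97M-V/def2-TZVP. Against the geometry's own level there are three shifts to name. With the other basis set, going from B3LYP-D3(BJ)/def2-SVP to B3LYP-D3(BJ)/def2-TZVP//B3LYP-D3(BJ)/def2-SVP, in electronic energy in the gas phase, raises the barrier, counted from the separated molecules, by 4.8 kcal/mol. For the second functional, going from B3LYP-D3(BJ)/def2-SVP to PBE0-D3(BJ)/def2-SVP//B3LYP-D3(BJ)/def2-SVP, in electronic energy in the gas phase, lowers the barrier, counted from the separated molecules, by 1.3 kcal/mol. For the third, going from B3LYP-D3(BJ)/def2-SVP to ωB97X-D/def2-SVP//B3LYP-D3(BJ)/def2-SVP, in electronic energy in the gas phase, raises the barrier, counted from the separated molecules, by 5.3 kcal/mol.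

What does a surrounding medium do? For acetonitrile in one model, going from the gas phase to a conductor-like polarizable continuum model of acetonitrile at B3LYP-D3(BJ)/def2-SVP, in electronic energy, moves the barrier, counted from the separated molecules, by 0.0 kcal/mol, which counts as about the same. In the other model, going from the gas phase to the SMD (solvation model based on density) continuum model of acetonitrile at B3LYP-D3(BJ)/def2-SVP, in electronic energy, moves the barrier, counted from the separated molecules, by 0.7 kcal/mol, which counts as about the same. Turning to toluene, going from the gas phase to a conductor-like polarizable continuum model of toluene at B3LYP-D3(BJ)/def2-SVP, in electronic energy, moves the barrier, counted from the separated molecules, by 0.0 kcal/mol, which counts as about the same. Finally, going from the gas phase to the SMD (solvation model based on density) continuum model of toluene at B3LYP-D3(BJ)/def2-SVP, in electronic energy, moves the barrier, counted from the separated molecules, by 0.3 kcal/mol, which counts as about the same.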